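`C1C[CH2:2][N:4]1[CH:9]=[O:8]`

How far is the barrier of a step like this one corrected, and what margin do I keep on a further step of its kind? Let us begin with the drawing, where a formyl group sits on the ring nitrogen N4 and the ring methylene C2 stands next to it: `C1C[CH2:2][N:4]1[CH:9]=[O:8]>>C1C[CH2:2][O:8][CH:9]=[N:4]1`. This step is classed by the bonds that change in it: a carbon-oxygen bond forms, a carbon-nitrogen bond breaks, a carbon-nitrogen single bond becomes a double bond and a carbon-oxygen double bond becomes a single bond; the other members are steps that start from one molecule, taken from two public data sets and computed anew, that share this pattern. In the steps of one class the same bonds change and the same ones share an atom; the members have at most 10 non-hydrogen atoms.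

The reactant, `[O:8]=[CH:9][N:4]1CC[CH2:2]1`, is a saturated four-membered ring made of N4, C2 and two further methylene carbons. N4 is bonded to C2, to another ring methylene and to the formyl carbon C9, and it bears no hydrogen. C9 carries one hydrogen and a double bond to O8. C2 carries two hydrogens, and the ring has no substituent beyond the formyl group. In this step O8-C2 forms and N4-C2 breaks; C9-N4 rises to a double bond and O8-C9 drops to a single bond. At the saddle point, O8, C9, N4 and C2 form a ring of four atoms. The product, `[CH:9]1=[N:4]CC[CH2:2][O:8]1`, has a new six-membered ring with C9 between O8 and N4: O8 now bears C2 and C9, and N4 bears a double bond to C9.

The two barriers are taken from the minimum at the reactant end of the path; one level serves throughout, B3LYP-D3(BJ)/def2-SVP in the gas phase, for geometries and harmonic frequencies too; in this class one molecule passes through the saddle point. Zero-point energy is what a molecule's vibrations keep at absolute zero; a barrier takes in its change from starting point to saddle point. This step's barrier is 71.9 kcal/mol in electronic energy and 69.9 kcal/mol with zero-point energy: a correction of -2.0 kcal/mol. 111 of this class's steps give a median correction of -2.5 kcal/mol; their middle four fifths span -2.8 kcal/mol to -1.6 kcal/mol; the step told here lies inside that range. With 2.5 kcal/mol taken off, the electronic barrier met the barrier with zero-point energy within 0.9 kcal/mol in at least four of five counted steps; the same serves for a further step of the class. Here: 69.4 kcal/mol with the median correction, 69.9 kcal/mol by the calculation: 0.5 kcal/mol apart, inside the margin.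

How often such an estimate holds was counted on some computed cases of the class; for further cases it may hold less often.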